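What is made and what is lost when these two molecules meet?

Start from the structures as drawn, and from the groups on the reacting atoms: `C/[N+:6]([CH2-:2])=[CH:1]\[C:3](C)=O.CC[C:7]#[CH:5]>>CC[C:7]1=[CH:5][CH2:2][N:6](C)[C@H:1]1[C:3](C)=O`. As drawn, from left to right, this step is a 1,3-dipolar cycloaddition of an azomethine ylide to an alkyne.

In the ylide, the positively charged nitrogen N6 carries a methyl group and two further carbons. One of these, C2, is a methylene end with the formal negative charge. The other, C1, shares the double bond with N6, has one hydrogen, and carries the acetyl group through its carbonyl carbon C3. The alkyne has its triple bond between C7 and C5: C5 is the terminal carbon with one hydrogen, and C7 carries an ethyl group.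

The product is one molecule, a five-membered ring with one nitrogen. C1-C7 forms as a new bond, and C2-C5 forms as a new bond. C7 and C5 are joined by a double bond in the ring. N6 has three single bonds, to its methyl group, C1 and C2. C1 has four different neighbours, namely hydrogen, C3, N6 and C7, and is drawn with one configuration. No link between two atoms is gone; what is gone is the double bond at N6, the third bond of the alkyne, and both formal charges.

All energies are electronic energies in the gas phase; both levels are run on one set of geometries, from B3LYP-D3(BJ)/def2-SVP; a reaction energy is the difference between the separate, relaxed molecules of the two sides. From B3LYP-D3(BJ)/def2-SVP to B3LYP-D3(BJ)/def2-TZVP this step's reaction energy goes from -71.9 kcal/mol to -64.1 kcal/mol: a shift of +7.8 kcal/mol. For this class (482 counted steps), the shift has its median at +7.2 kcal/mol; +5.8 kcal/mol to +8.2 kcal/mol holds eight of ten; among those counted, this step lies inside that span. Given a further step of the class, the class's rule gives that step's reaction energy at B3LYP-D3(BJ)/def2-TZVP as the one at B3LYP-D3(BJ)/def2-SVP plus 7.2 kcal/mol, allowing 1.4 kcal/mol, that span's farthest reach from its median; the margin is on the shift between the two levels alone, not on how accurate either level is. On this step: -71.9 kcal/mol plus 7.2 kcal/mol gives -64.7 kcal/mol; the calculation at B3LYP-D3(BJ)/def2-TZVP has -64.1 kcal/mol, 0.6 kcal/mol away, inside the margin. On the same geometries the more reliable ωB97M-V/def2-TZVP gives this step a reaction energy of -75.4 kcal/mol.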